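The forecaster had only the drawn structures, the list of bonds that change, and the method and medium to be used. No energy, no distance and no geometry from the calculation was available to it. The starting material is `COC(N)(O)C=C=N`, and the product is `[H]/N=C(\C=C(\N)O)OC`.

Reading the labelled reaction `C[O:7][C:2](N)(O)[CH:9]=[C:4]=[NH:8]>>[H]/[N:8]=[C:4]([O:7]C)\[CH:9]=[C:2](\N)O`, the job is a shift of the methoxy group. O7 sits on C2, a saturated carbon that also carries an amino group and a hydroxyl group. C2 is joined to C9, and C9 to C4, the middle carbon of the cumulated unit that ends in N8. C2-O7 breaks and C4-O7 forms. The reacting atoms C2, C9, C4 and O7 make up a ring of four atoms at the transition state.

The forecaster reasoned that the amino and hydroxyl groups on C2 would spread out the positive character that develops there as O7 leaves. It thought that C4 should take up the incoming oxygen readily, with the electrons between C4 and C9 expected to move toward C2. The forecaster argued that this pairing should ease the shift. The forecaster held that passage through a four-membered ring would still be costly, and it expected only partial bonding at both ends. On that reasoning the barrier guess was set. Both bonds to O7 were expected to be long at the transition state, and the forecaster thought that the breaking one would be a little shorter than the forming one. The forecaster judged that the transition state would be central.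

Now to the calculated path. On its course, the path has a single stage, and along the path C4-O7 and C2-O7 change together. The starting geometry has C2-O7 measuring 1.41 Å at the reactant end of the path, and the migration ends with C4-O7 measuring 1.35 Å at the product end of the path. At the saddle point the calculation gives 1.73 Å for C4-O7 and 1.73 Å for C2-O7 at the transition state. The structure there has a single imaginary frequency of 477i cm-1.

How far have the two bonds to O7 changed at that point? A word on the measure: the bond orders are of Wiberg's kind, in the IAO basis and the charges are IAO charges, at B3LYP-D3(BJ)/def2-SVP. The calculation gives C4-O7 with a bond order of 0.51 at the transition state and C2-O7 with a bond order of 0.53. By this count, the two forming and breaking bonds have made 45% of their change in bond order on average. The carbon frame shows C4-C9 with a bond order of 1.47 and C2-C9 with a bond order of 1.03. The charge on the migrating oxygen goes from -0.41 e on O7 at the reactant end of the path to -0.36 e on O7 at the transition state.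

Next comes the cost of getting there. For the energies, what follows is electronic energy at ωB97M-V/def2-TZVP on geometries from B3LYP-D3(BJ)/def2-SVP in the gas phase wherever nothing else is named, with each barrier counted from the minimum at the reactant end of the path. The calculation gives a 36.9 kcal/mol barrier in electronic energy above the minimum at the reactant end of the path at ωB97M-V/def2-TZVP//B3LYP-D3(BJ)/def2-SVP in the gas phase. The choice of method can be checked too: on this one geometry the barrier in electronic energy above the minimum at the reactant end of the path in the gas phase comes to 34.2 kcal/mol at B3LYP-D3(BJ)/def2-SVP, 39.9 kcal/mol at M06-2X/def2-TZVP and 36.9 kcal/mol at ωB97M-V/def2-TZVP. For the whole step the calculation gives a reaction energy of -18.1 kcal/mol in electronic energy between the minima at the two ends of the path at ωB97M-V/def2-TZVP//B3LYP-D3(BJ)/def2-SVP in the gas phase.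

That leaves the guesses, one at a time. On the height of the climb, the blind forecast of 27.0 kcal/mol for the barrier in electronic energy above the minimum at the reactant end of the path at ωB97M-V/def2-TZVP//B3LYP-D3(BJ)/def2-SVP in the gas phase came out 9.9 kcal/mol too low. On the new bond to oxygen, the blind forecast of 2.02 Å for C4-O7 at the transition state came out 0.29 Å too long. On the old bond to oxygen, the forecast of 1.92 Å for C2-O7 came out 0.19 Å too long. On where the saddle point lies along the path, the blind forecast that the transition state would be central holds: the transition state is central.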